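`[cH:9]1[cH:6][n:11][n:2][cH:1][n:5]1.CNC(=O)[CH:3]=[CH2:10]`

Two bonds have to be made, C6-C10 and C1-C3, and the drawing shows where they go: `[cH:9]1[cH:6][n:11][n:2][cH:1][n:5]1.CNC(=O)[CH:3]=[CH2:10]>>CNC(=O)[C@H:3]1[C@H:1]2[N:2]=[N:11][C@H:6]([CH:9]=[N:5]2)[CH2:10]1`. The step drawn here, read from left to right, is a Diels-Alder reaction of an azine with an alkene. On the left stands a triazine, a six-membered ring of three carbons and three nitrogens, with a hydrogen on each carbon. Its partner is the acrylamide with a methyl group on the amide nitrogen. In the triazine, C1 lies between N2 and N5, and C6 lies between N11 and C9. In the acrylamide, C3 carries the amide carbonyl and one hydrogen, while C10 is the methylene end. On the right stands one bridged molecule. C1 and C6 are its two bridgeheads, each with one hydrogen, and three bridges of two atoms join them: N2 and N11, N5 and C9, C3 and C10. Any two of these bridges make a six-membered ring. No bond between two atoms is lost outright; what goes is double-bond character. C10-C3 drops to a single bond. Within the former triazine ring, C6-N11, N2-C1, C9-C6 and C1-N5 each drop to a single bond, while N11-N2 and C9-N5 each rise to a double bond. One set of geometries, optimised at B3LYP-D3(BJ)/def2-SVP, serves both levels; each reaction energy is taken between the separate, relaxed molecules of the two sides; the energies are electronic, in the gas phase. For this step the calculation gives a reaction energy of -7.4 kcal/mol at B3LYP/def2-SVP and of -16.2 kcal/mol at B3LYP-D3(BJ)/def2-SVP; the shift is -8.8 kcal/mol. Among the 586 steps counted for this class, the median shift is -10.4 kcal/mol, with eight of ten between -12.3 kcal/mol and -8.6 kcal/mol; among those counted, this step lies inside that span. As to a further step of the class, the class's rule gives that step's reaction energy at B3LYP-D3(BJ)/def2-SVP as the one at B3LYP/def2-SVP less 10.4 kcal/mol, give or take 1.9 kcal/mol, as far as that span reaches from the median; what the margin covers is the shift's spread among the counted steps, not the error of either level. This step by the rule: -7.4 kcal/mol less 10.4 kcal/mol comes to -17.8 kcal/mol, where B3LYP-D3(BJ)/def2-SVP gives -16.2 kcal/mol, a gap of 1.6 kcal/mol, inside the margin.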